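We start with the anion on the left of the board, `COC(=O)c1cc[c:9]([C:3](=[O:2])[N-:8][O:1][C:6](C)=O)cc1`. The carbon C3 carries the carbonyl oxygen O2 and has two other neighbours: the ring carbon C9 and the nitrogen N8. N8 bears the negative charge as drawn and is bonded to O1. O1 in turn carries the acetyl group through C6. Across the ring from C9 stands the methyl ester group, and none of its atoms carries a label.

With labels on the reacting atoms, the step is `COC(=O)c1cc[c:9]([C:3](=[O:2])[N-:8][O:1][C:6](C)=O)cc1>>COC(=O)c1cc[c:9]([N:8]=[C:3]=[O:2])cc1.C[C:6](=O)[O-:1]`. The step drawn here, read from left to right, is a Lossen rearrangement of an O-acyl hydroxamate anion to an isocyanate and a carboxylate ion.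

On the right we find two species, the isocyanate `COC(=O)c1cc[c:9]([N:8]=[C:3]=[O:2])cc1` and the carboxylate ion `C[C:6](=O)[O-:1]`. Comparing the two sides, C9-N8 forms, while C9-C3 and N8-O1 break. C9 thus trades C3 for N8 as its partner. C3 stays on N8 and keeps O2, and C3-N8 rises to a double bond. O1 stays on C6 and goes off with it as the carboxylate ion.

That is the drawing; now we walk the path. For the numbers, what follows is electronic energy at B3LYP-D3(BJ)/ma-def2-SVP (with p functions on hydrogen) in a conductor-like polarizable continuum model of water wherever nothing else is named, with each barrier counted from the minimum at the reactant end of the path; the geometries were optimised in that medium too. As for the bonds, bond orders are Wiberg bond orders in the IAO basis and charges are IAO charges. The path has a single stage.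

Now the atom to watch is N8, with C9 on one side and O1 on the other. At 26% of the stretch of the path in which the bonds change the electronic energy at B3LYP-D3(BJ)/ma-def2-SVP (with p functions on hydrogen) in a conductor-like polarizable continuum model of water is 22.7 kcal/mol above the minimum at the reactant end of the path, with C9-N8 at 2.10 Å (bond order 0.15), C9-C3 at 1.57 Å (0.81), N8-O1 at 1.93 Å (0.54).

Where does the transition state lie? The transition state lies at 41% of the stretch of the path in which the bonds change. How far have the bond changes come there? Judged by how far the bond changes have come at the transition state, 47% on average (under 40% early, over 60% late), the transition state is central; the per cent of the stretch says where it lies on the way, which is another measure. How high does that saddle point stand? The calculation gives a 27.9 kcal/mol barrier in electronic energy above the minimum at the reactant end of the path at B3LYP-D3(BJ)/ma-def2-SVP (with p functions on hydrogen) in a conductor-like polarizable continuum model of water. Beside it stands a 31.7 kcal/mol barrier in electronic energy above the minimum at the reactant end of the path at ωB97M-V/def2-TZVP//B3LYP-D3(BJ)/ma-def2-SVP (with p functions on hydrogen) in a conductor-like polarizable continuum model of water.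

Do the bonds change together or one after the other? Along the path C9-N8 lags behind N8-O1, and along the path C9-C3 lags behind N8-O1. Bond by bond, N8-O1 is half changed at 30% of the stretch of the path in which the bonds change; C9-N8 is half changed at 50% of that stretch, and C9-C3 is half changed at 50% of that stretch.

Our eye now moves to C9, with N8 on one side and C3 on the other. At 99% of the stretch of the path in which the bonds change the electronic energy at B3LYP-D3(BJ)/ma-def2-SVP (with p functions on hydrogen) in a conductor-like polarizable continuum model of water is 14.6 kcal/mol below the minimum at the reactant end of the path, with C9-N8 at 1.43 Å (bond order 0.97), C9-C3 at 2.13 Å (0.05), N8-O1 at 2.68 Å (0.01). At 99% of that stretch the path is not yet at its end: the energy there lies 19.2 kcal/mol above the minimum at the product end of the path. The step has a reaction energy of -33.8 kcal/mol in electronic energy between the minima at the two ends of the path at B3LYP-D3(BJ)/ma-def2-SVP (with p functions on hydrogen) in a conductor-like polarizable continuum model of water.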